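Question: in the step `Fc1ccccc1[C:3]#[N+:5][S-:7].c1csc([CH:9]=[CH2:1])n1>>Fc1ccccc1[C:3]1=[N:5][S:7][C@H:9](c2nccs2)[CH2:1]1`, which bonds are made and broken, and what does each reacting atom carry?

The step drawn here, read from left to right, is a 1,3-dipolar cycloaddition of a nitrile sulfide to an alkene.

Two bonds have to be made, C3-C1 and S7-C9, and no pair of bonded atoms is separated outright. Two drawn bonds lose multiplicity instead: C3-N5 drops from a triple to a double bond, and C1-C9 drops to a single bond. The molecule on the left is a nitrile sulfide, a chain of C3, N5 and S7 with a formal positive charge on N5 and a formal negative charge on the terminal atom S7. At the other end of this chain, C3 carries a benzene ring with a fluorine ortho to the point of attachment. Its partner is a vinylthiazole. C1 is the methylene end of its alkene, with two hydrogens, and C9 has one hydrogen and the thiazole ring, attached through the ring carbon that lies between sulfur and nitrogen. The two alkene ends differ, and the drawing joins the methylene end C1 to the carbon end of the nitrile sulfide and C9 to its sulfur end. The product is one neutral molecule with a new five-membered ring of C3, N5, S7, C9 and C1, and the formal charges are gone. C9 now has four different groups and is drawn with one configuration.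

Each reaction energy is the difference between the separate, relaxed molecules of the two sides: what the product side has, less what the reactant side has; the class is one in which two molecules become one; energies, geometries and harmonic frequencies alike come from B3LYP-D3(BJ)/def2-SVP, gas phase; free energies are for ideal gases at 298.15 K, each species at 1 atm. This step's reaction energy: -43.1 kcal/mol in electronic energy, -25.9 kcal/mol in free energy; the correction is +17.2 kcal/mol. By itself the entropy term is +14.6 kcal/mol: of two molecules' translation and rotation only one molecule's is left in the product; zero-point energy and thermal enthalpy make up the other +2.6 kcal/mol of the correction. Taking every class together, over 22,021 computed steps in which two molecules become one, none larger than 28 non-hydrogen atoms, the corrections centre on a median of +18.1 kcal/mol, with four in five between +16.1 kcal/mol and +19.7 kcal/mol; so a step of no known class is estimated by its electronic reaction energy plus 18.1 kcal/mol, with 2.0 kcal/mol as the margin. That count is mostly of cycloadditions, though, and a whole class of any kind can lie outside its margin, often at about 15 kcal/mol. Within the class, over 792 counted steps, the correction has its median at +17.5 kcal/mol; +16.2 kcal/mol to +18.8 kcal/mol holds four of five; this step's own correction lies inside that range. With the class known, add 17.5 kcal/mol to a further step's electronic reaction energy to get the one in free energy, with a margin of 1.3 kcal/mol (how far that range reaches from its median); neither margin says how accurate a reaction energy is at this level: each measures the spread of the correction. On this step the coarser rule gives -25.0 kcal/mol against -25.9 kcal/mol computed: 0.9 kcal/mol apart, inside the coarser rule's margin of 2.0 kcal/mol. With the class's median instead, -43.1 kcal/mol plus 17.5 kcal/mol makes -25.6 kcal/mol, 0.3 kcal/mol away from the computed -25.9 kcal/mol, inside the class's margin of 1.3 kcal/mol; of the two the class's rule lands nearer. B3LYP-D3(BJ)/def2-SVP puts this step's electronic reaction energy too high: on the same geometries ωB97M-V/def2-TZVP gives -51.1 kcal/mol.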